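`C[CH:1]=[N+:2]=[N-:5].C/[N:3]=[CH:7]/CC(F)(F)F`

C1 carries a methyl group and a hydrogen, N3 carries a second methyl group, C7 carries a hydrogen and a methylene that bears the trifluoromethyl group, and N2 and N5 carry no group at all, in the reaction as drawn: `C[CH:1]=[N+:2]=[N-:5].C/[N:3]=[CH:7]/CC(F)(F)F>>C[C@@H:1]1[N:2]=[N:5][N:3](C)[C@H:7]1CC(F)(F)F`.

As drawn, from left to right, this step is a 1,3-dipolar cycloaddition of a diazo compound to an imine.

What are the two molecules on the left? The diazo compound `C[CH:1]=[N+:2]=[N-:5]` is a chain of C1, N2 and N5, with double bonds C1-N2 and N2-N5, a formal positive charge on N2 and a formal negative charge on N5. The imine `C/[N:3]=[CH:7]/CC(F)(F)F` has its double bond between C7 and N3.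

What stands on the right? The one product `C[C@@H:1]1[N:2]=[N:5][N:3](C)[C@H:7]1CC(F)(F)F` is a ring of five atoms, running C1, N2, N5, N3, C7 and back to C1. It has no formal charges, its one double bond is N2-N5, and C1 and C7 are stereocentres with the configurations drawn.

Which bonds are new, and which are lost? Two bonds form: C1-C7 joins the two carbons, and N5-N3 joins the end nitrogen of the diazo group to the imine nitrogen. No link between two atoms is gone. C1-N2 drops to a single bond, and C7-N3 drops to a single bond.

Each reaction energy is taken between the separate, relaxed molecules of the two sides; the energies are electronic, in the gas phase; one set of geometries, optimised at B3LYP-D3(BJ)/def2-SVP, serves both levels.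

At B3LYP-D3(BJ)/def2-SVP this step's reaction energy is -29.8 kcal/mol; at B3LYP-D3(BJ)/def2-TZVP it is -22.9 kcal/mol, a shift of +6.9 kcal/mol.

For this class (68 counted steps), the median shift is +6.8 kcal/mol and eight of ten fall between +5.6 kcal/mol and +8.4 kcal/mol; this step, one of those counted, lies inside that span.

For a further step in this class, add 6.8 kcal/mol to the value at B3LYP-D3(BJ)/def2-SVP, and the result estimates its reaction energy at B3LYP-D3(BJ)/def2-TZVP, allowing 1.6 kcal/mol (how far the span above reaches from its median); that margin is on the change of level alone.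

Applied to this step, the rule turns -29.8 kcal/mol into -23.0 kcal/mol (plus 6.8 kcal/mol); at B3LYP-D3(BJ)/def2-TZVP the calculation gives -22.9 kcal/mol, 0.1 kcal/mol away, inside the margin. B3LYP-D3(BJ)/def2-TZVP puts this step's reaction energy too high: on the same geometries ωB97M-V/def2-TZVP gives -31.7 kcal/mol.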